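Two new bonds have to be made in `C[N-:6][N+:2]#[C:4]C1CC1.C1C[C:9](=[O:8])C1>>C[N:6]1[N:2]=[C:4](C2CC2)[O:8][C:9]12CCC2`: C4-O8 and N6-C9. I read the drawing once more. C4-N2 drops to a double bond. O8-C9 drops to a single bond. N6 bonds to the ketone carbon C9, and C4 bonds to the ketone oxygen O8. The product `C[N:6]1[N:2]=[C:4](C2CC2)[O:8][C:9]12CCC2` carries a new five-membered ring, and C9 stays in its four-membered ring as well.

Now the one change. In this reaction C4 carries a cyclopropyl group, in `C[N-:6][N+:2]#[C:4]C1CC1`. I swap it for a 3-cyanophenyl group, which gives `C[N-:6][N+:2]#[C:4]c1cccc(C#N)c1`. The ketone `O=C1CCC1` stays as it is. The group sits directly on C4, an atom that gains a bond in this step.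

Two questions, then. What does the swap do to the barrier? And what does it do at the transition state, from the changed atom outward?

I start with the energy. The setting, unless another is named: electronic energy, ωB97M-V/def2-TZVP//B3LYP-D3(BJ)/def2-SVP, the gas phase, with a barrier measured from the complex of the two partners. On the barrier, going from the cyclopropyl member to the 3-cyanophenyl member raises the barrier in electronic energy above the complex of the two partners at ωB97M-V/def2-TZVP//B3LYP-D3(BJ)/def2-SVP in the gas phase by 1.7 kcal/mol, from 11.4 kcal/mol to 13.1 kcal/mol.

Now I look at the transition states. In both members the reacting atoms form a ring of five atoms there. The bond orders are of Wiberg's kind, in the IAO basis and the charges are IAO charges, at B3LYP-D3(BJ)/def2-SVP. Where do the two saddle points stand on the path? The transition state is early in both members.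

I commit to an order: the changed atom, then its partner, then the far end. The group sits on C4. The bond to ask about now is C4-O8. Then comes N6-C9. How far has each bond come in each member? The two members are about the same in the share of its change in bond order that C4-O8 has made, the share of its change in bond order that N6-C9 has made, the charge on C4 and the charge on C9, all at the transition state.

I take that as it stands and turn to what differs. O8 is the atom that bonds to C4. What charge does it carry? The charge on O8 at the transition state of the cyclopropyl member, -0.48 e, is more negative than that at the transition state of the 3-cyanophenyl member, -0.45 e. At the far end sits N6, the atom that bonds to C9. What charge does it carry? The charge on N6 at the transition state of the 3-cyanophenyl member, -0.23 e, is more positive than that at the transition state of the cyclopropyl member, -0.26 e.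

Where does each step end? The reaction energy in electronic energy between the minima at the two ends of the path at ωB97M-V/def2-TZVP//B3LYP-D3(BJ)/def2-SVP in the gas phase for the cyclopropyl member, -49.0 kcal/mol, and that for the 3-cyanophenyl member, -49.9 kcal/mol, are about the same.

I close with the barriers once more. The cyclopropyl member has an 11.6 kcal/mol barrier in electronic energy above the complex of the two partners at B3LYP-D3(BJ)/def2-SVP in the gas phase for the cyclopropyl member. The 3-cyanophenyl member comes to a 12.7 kcal/mol barrier in electronic energy above the complex of the two partners at B3LYP-D3(BJ)/def2-SVP in the gas phase for the 3-cyanophenyl member.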